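I read the drawing: `COc1cc(c(C([C:1](=[CH2:9])[C@H](c2ccc([N+]([O-])=O)cc2)OC(C)=O)=O)cc1)OC.C[CH:6]C>>c1cc(ccc1[N+](=O)[O-])[C@@H]([C:1]([CH2:9][CH:6](C)C)C(c1c(cc(cc1)OC)OC)=O)OC(=O)C`. C9 is the methylene end of the alkene and carries only hydrogens. C1, at the other end, bears the aryl ketone and the carbon with the acetate group and the nitrophenyl ring. That aryl ring has two methoxy groups. C6 is the radical carbon of the isopropyl radical, flanked by two methyl groups. The change drawn is an attack of a carbon radical at the methylene carbon of an alkene that bears a carbonyl group. One bond forms, C9-C6. C9-C1 falls to a single bond. In the product the unpaired electron sits on C1.

What should that cost? The forecaster reasoned that the isopropyl radical would be nucleophilic and the alkene electron-poor. It reasoned that charge would flow from the radical into the acceptor orbital of the enone. The forecaster judged that only the two methyl groups of the radical would need room at C9. It thought that polar matching and an open C9 should keep the electronic barrier down. The forecaster assumed that stiffening soft modes would add some free energy on top. It expected the radical on C1 to be delocalised into the carbonyl group, which should make the step exothermic. The forecaster inferred that the transition state would be early and C9-C6 would stay long.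

Now the geometry. The optimised structure has C9-C6 at 2.39 Å at the saddle point, with C9-C1 at 1.35 Å in the transition state. The guess of 2.32 Å for C9-C6 is 0.07 Å shorter than the calculated value. For the double bond I set C9-C1 measuring 1.33 Å at the start of the path beside C9-C1 of length 1.49 Å at the product end. For the new bond I note C9-C6 at 1.55 Å at the product end.

Now the energy. The zero is the complex of both partners, in gas-phase free energy (low modes treated after Grimme, at 298 K and 1 atm). The neural network potential OrbMol v2 yielded both geometries and energies. How high is the step? The calculation arrives at a barrier of 4.4 kcal/mol. The blind guess of 6.5 kcal/mol for the barrier lies 2.1 kcal/mol over the calculated value. And where does the step land? Next comes a -24.6 kcal/mol reaction energy, between the minima at either end. The barrier starts from a single conformer and arrangement of the partners, and a lower one is not ruled out. The potential was built to copy ωB97M-V in def2-TZVPD.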